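I start from the drawing: `[CH2:6]=[NH+:5][CH2-:1].N#CC[CH:3]=[CH2:4]>>N#CC[C@@H:3]1[CH2:1][NH:5][CH2:6][CH2:4]1`. On seeing these structures the forecaster thought that the ylide looked very electron-rich and that the reaction should be fast with a low barrier.

The step drawn here, read from left to right, is a 1,3-dipolar cycloaddition of an azomethine ylide to an alkene. Partner A is `[CH2:6]=[NH+:5][CH2-:1]`, which bears C1, N5 and C6, and partner B is `[CH2:4]=[CH:3]CC#N`, which bears C3 and C4.

I read the atoms. N5 carries a formal plus charge and C1 a formal minus charge. C6 is double-bonded to N5. C3 and C4 are the alkene carbons. The cyanomethyl group stands on C3, and its cyano group is one saturated carbon away from the double bond. C6-C4 forms. C1-C3 forms. C6-N5 drops to a single bond, and so does C4-C3. A five-membered ring closes, and the product is `N#CC[C@H]1CCNC1`. The path in question is the exo one.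

The forecaster judged that the alkene would be unactivated, since the cyano group could not conjugate with the double bond. It expected only a mild inductive pull on the alkene orbitals. The forecaster concluded that this pull and the ylide's own reactivity should fix the barrier. The forecaster reasoned that a strongly exergonic step with well-matched partners should pass through an early transition state. It reasoned that the two ylide carbons would be equivalent and that the alkene would set any imbalance. C4 should be the easier carbon to reach, and it should carry the larger orbital coefficient. So C6-C4 should be the shorter bond, and C1-C3 should be the longer one. Both should stay far from their final single-bond lengths.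

Now the calculation, one question at a time. I begin with energies. Unless the sentence names something else, read every energy as free energy (harmonic, 1 atm) at ωB97M-V/def2-TZVP on geometries from B3LYP-D3(BJ)/def2-SVP in the gas phase and every barrier as measured from the complex of the two partners. The whole step carries a -62.2 kcal/mol reaction energy at ωB97M-V/def2-TZVP//B3LYP-D3(BJ)/def2-SVP in the gas phase, in free energy (harmonic, 1 atm), between the minima at the two ends of the path. Now the climb. The calculation gives a barrier of 4.6 kcal/mol at ωB97M-V/def2-TZVP//B3LYP-D3(BJ)/def2-SVP in the gas phase, in free energy (harmonic, 1 atm), above the complex of the two partners. The blind forecast of 10.0 kcal/mol for the barrier in free energy (harmonic, 1 atm) above the complex of the two partners at ωB97M-V/def2-TZVP//B3LYP-D3(BJ)/def2-SVP in the gas phase proved 5.4 kcal/mol too high.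

What does the saddle point cost each partner? Each partner has to change shape. The electronic distortion energy of partner A at B3LYP-D3(BJ)/def2-SVP in the gas phase, 5.0 kcal/mol, and that of partner B, 4.5 kcal/mol, are about the same. Against that cost stands an electronic interaction energy of -14.2 kcal/mol between the two distorted partners at the transition state at B3LYP-D3(BJ)/def2-SVP in the gas phase.

The frontier orbitals come next. The calculation puts the HOMO of partner A at -4.3 eV at B3LYP-D3(BJ)/def2-SVP and the LUMO of partner B at -0.2 eV at B3LYP-D3(BJ)/def2-SVP. For the other pairing it has the HOMO of partner B at -7.7 eV at B3LYP-D3(BJ)/def2-SVP and the LUMO of partner A at 0.1 eV at B3LYP-D3(BJ)/def2-SVP. The gap from the HOMO of partner A to the LUMO of partner B at B3LYP-D3(BJ)/def2-SVP, 4.1 eV, is smaller than the gap from the HOMO of partner B to the LUMO of partner A at B3LYP-D3(BJ)/def2-SVP, 7.8 eV.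

Now I turn to the geometry of the saddle point. I start with one new bond. The optimised structure has C6-C4 measuring 2.47 Å at the transition state. The forecast of 2.25 Å for C6-C4 proved 0.22 Å too short. The second new bond is next. In the same structure I find C1-C3 measuring 2.56 Å. The forecast of 2.40 Å for C1-C3 proved 0.16 Å too short. At the product end the ring has C6-C4 measuring 1.55 Å at the product end of the path and C1-C3 measuring 1.56 Å.

I need one more convention. Charges are IAO charges and bond orders are Wiberg bond orders in the IAO basis, at B3LYP-D3(BJ)/def2-SVP. Now the bonds at the saddle point itself. The two new ones stand at a C6-C4 bond order of 0.25 at the transition state and a C1-C3 bond order of 0.23. The old framework shows a C6-N5 bond order of 1.36, a C4-C3 bond order of 1.70 and an N5-C1 bond order of 1.35.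

Does it all change in one go? Along the path the bonds change in one stage. Are the two new bonds in balance? The calculation reports a synchronicity of 0.95 at the transition state. C6-C4 and C1-C3 are about equally far along at the transition state.

How far along are they? C6-C4 stands at 20% of its change in bond order at the transition state, and C1-C3 stands at 18% of its change in bond order. On average the two forming bonds stand at 19% of their change in bond order. The blind forecast that the transition state would be early holds: the transition state is early.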